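`Cl[c:6]1o[cH:7][cH:4][cH:3]1.O=C(C(F)(F)F)[CH:1]=[CH2:8]`

Two bonds have to be made in this step, C6-C1 and C7-C8, and none has to be broken outright. The partners are the chlorofuran `Cl[c:6]1o[cH:7][cH:4][cH:3]1` and the trifluoromethyl vinyl ketone `O=C(C(F)(F)F)[CH:1]=[CH2:8]`. C6 carries the chlorine and stands next to the ring oxygen; C7 stands on the other side of that oxygen. C1 is the alkene carbon attached to the carbonyl group, and C8 is the methylene end. Inside the furan, C6-C3 drops to a single bond, C4-C7 drops to a single bond, and C3-C4 rises to a double bond. In the ketone, C1-C8 drops to a single bond. The product `O=C(C(F)(F)F)[C@@H:1]1[C@:6]2(Cl)O[C@@H:7]([CH:4]=[CH:3]2)[CH2:8]1` is a bicycle bridged by the oxygen, with the chlorine on the bridgehead C6 and the trifluoroacetyl group on the neighbouring C1.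

At the saddle point the reacting atoms form a ring of six atoms, the approach is exo, and the enone is s-cis. The saddle point and the minima on both sides were optimised at B3LYP-D3(BJ)/def2-SVP in the gas phase; every other level treated below is a single point on those structures.

How high is the barrier at the level of the geometries, and how far does the number differ once another level is applied to the same structures? A convention is needed for the energies: unless something else is named, an energy here is an electronic energy at B3LYP-D3(BJ)/def2-SVP in the gas phase, and a barrier is counted from the separated molecules. For the step as optimised, the calculation gives a barrier of 10.0 kcal/mol in electronic energy above the separated molecules at B3LYP-D3(BJ)/def2-SVP in the gas phase. The accompanying energy balance is a reaction energy of -11.2 kcal/mol in electronic energy between the separate, relaxed molecules of the two sides at B3LYP-D3(BJ)/def2-SVP in the gas phase.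

What does a change of basis set alone do to this one saddle point? The single points yield a barrier of 9.8 kcal/mol in electronic energy above the separated molecules at B3LYP-D3(BJ)/6-31G(d)//B3LYP-D3(BJ)/def2-SVP in the gas phase. As for the shift, set against B3LYP-D3(BJ)/def2-SVP, B3LYP-D3(BJ)/6-31G(d)//B3LYP-D3(BJ)/def2-SVP moves the barrier, counted from the separated molecules, by 0.3 kcal/mol, which counts as about the same, both in electronic energy in the gas phase. The same single points return a reaction energy of -13.0 kcal/mol in electronic energy between the separate, relaxed molecules of the two sides at B3LYP-D3(BJ)/6-31G(d)//B3LYP-D3(BJ)/def2-SVP in the gas phase.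

What follows when the basis set of the geometries is kept and the other functional is taken? Here the result is a barrier of 7.1 kcal/mol in electronic energy above the separated molecules at PBE0-D3(BJ)/def2-SVP//B3LYP-D3(BJ)/def2-SVP in the gas phase. Between the two sides this treatment finds a reaction energy of -19.9 kcal/mol in electronic energy between the separate, relaxed molecules of the two sides at PBE0-D3(BJ)/def2-SVP//B3LYP-D3(BJ)/def2-SVP in the gas phase. For the barrier, set against B3LYP-D3(BJ)/def2-SVP, PBE0-D3(BJ)/def2-SVP//B3LYP-D3(BJ)/def2-SVP lowers the barrier, counted from the separated molecules, by 2.9 kcal/mol, both in electronic energy in the gas phase.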